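The ring of atoms in which the bonds change holds five atoms, and the reaction of the 4-(methoxycarbonyl)phenyl member displays them: `[N-:1]=[N+:2]=[O:7].COC(=O)c1ccc([C:6]#[CH:5])cc1>>COC(=O)c1ccc(-[c:6]2[n:1][n:2][o:7][cH:5]2)cc1`. Three of them, N1, N2 and O7, make up the three-atom molecule `[N-:1]=[N+:2]=[O:7]`, with N2 in the middle and N1 and O7 at its two ends. The other two, C5 and C6, are the carbons of the triple bond in the alkyne `[CH:5]#[C:6]c1ccc(C(=O)OC)cc1`. Two new bonds close the ring, O7-C5 and N1-C6. The product `COC(=O)c1ccc(-[c:6]2[cH:5][o:7][n:2][n:1]2)cc1` keeps all five atoms in one ring, with the hydrogen on C5 and the varied group on C6. All six members share this ring, this pair of new bonds and the three-atom molecule.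

What differs is the group on C6, directly attached to the ring that closes, while C5 bears its hydrogen throughout. In the 4-(methoxycarbonyl)phenyl member, that group is a benzene ring with an ester group opposite the attachment carbon. The (methoxycarbonyl)methyl member `[CH:5]#[C:6]CC(=O)OC` carries an ester group too, yet it reaches C6 through a methylene carbon. In the oxazol-2-yl member `[CH:5]#[C:6]c1ncco1`, C6 is bonded to a carbon of a five-membered ring, and that carbon stands between the ring oxygen and the ring nitrogen. The pentafluorophenyl member `[CH:5]#[C:6]c1c(F)c(F)c(F)c(F)c1F` has fluorine on every ring carbon apart from the attachment carbon. The 4-pyridyl member `[CH:5]#[C:6]c1ccncc1` has a ring nitrogen opposite the attachment carbon, and the 3-methoxyphenyl member `[CH:5]#[C:6]c1cccc(OC)c1` has a methoxy group two ring bonds from it. As drawn, then, three members put a benzene ring on C6, two put a ring containing nitrogen there, and one puts a methylene carbon there.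

Three questions are open. How far have the new bonds come at the saddle point? How high is the barrier for each member? Which quantity changes from member to member along with that barrier?

The geometry of the member drawn above is a good place to begin. Bond orders are Wiberg bond orders in the IAO basis, at B3LYP-D3(BJ)/def2-SVP. The transition state is early in all six members. Put in numbers, on average the two forming bonds stand at 27% of their change in bond order at the transition state of the 4-(methoxycarbonyl)phenyl member. Taking the two new bonds one at a time, N1-C6 and O7-C5 are about equally far along at the transition state of the 4-(methoxycarbonyl)phenyl member. The optimised structure has lengths of 2.09 Å for O7-C5 and 2.08 Å for N1-C6 at the transition state of the 4-(methoxycarbonyl)phenyl member, along with a synchronicity of 0.93 at the transition state of the 4-(methoxycarbonyl)phenyl member.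

Now the energies. What follows is electronic energy at ωB97M-V/def2-TZVP on geometries from B3LYP-D3(BJ)/def2-SVP in the gas phase, with each barrier counted from the separated molecules, wherever nothing else is named. Begin with the two members that carry the ester group: the barrier in electronic energy above the separated molecules at ωB97M-V/def2-TZVP//B3LYP-D3(BJ)/def2-SVP in the gas phase for the (methoxycarbonyl)methyl member, 28.6 kcal/mol, is lower than that for the 4-(methoxycarbonyl)phenyl member, 29.8 kcal/mol. A second pair sets a five-membered heterocycle beside the fluorinated ring: the barrier in electronic energy above the separated molecules at ωB97M-V/def2-TZVP//B3LYP-D3(BJ)/def2-SVP in the gas phase for the oxazol-2-yl member, 28.8 kcal/mol, and that for the pentafluorophenyl member, 29.7 kcal/mol, are about the same. The third pair sets a ring nitrogen beside a methoxy group: the barrier in electronic energy above the separated molecules at ωB97M-V/def2-TZVP//B3LYP-D3(BJ)/def2-SVP in the gas phase for the 4-pyridyl member, 29.8 kcal/mol, and that for the 3-methoxyphenyl member, 30.0 kcal/mol, are about the same. The six members span a range of 1.4 kcal/mol between the lowest and the highest value of the barrier in electronic energy above the separated molecules at ωB97M-V/def2-TZVP//B3LYP-D3(BJ)/def2-SVP in the gas phase in the series.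

One quantity to place beside these barriers is the distance between O7 and C5, the carbon that carries the hydrogen in every member. In rising order of the length of O7-C5 at the transition state: the pentafluorophenyl member, 2.04 Å; the oxazol-2-yl member, 2.08 Å, and the 4-(methoxycarbonyl)phenyl member, 2.09 Å, and the 4-pyridyl member, 2.09 Å, and the 3-methoxyphenyl member, 2.10 Å, and the (methoxycarbonyl)methyl member, 2.11 Å, about the same. The pentafluorophenyl member, with fluorine on both carbons next to the attachment carbon, needs its own look. Its saddle point has N1-C6 measuring 2.10 Å at the transition state of the pentafluorophenyl member and a synchronicity of 0.97 at the transition state of the pentafluorophenyl member. At the transition state of the pentafluorophenyl member, N1-C6 and O7-C5 are about equally far along. In the (methoxycarbonyl)methyl member, with its methylene carbon on C6, the calculation finds N1-C6 measuring 2.06 Å at the transition state of the (methoxycarbonyl)methyl member and a synchronicity of 0.92 at the transition state of the (methoxycarbonyl)methyl member.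

The next quantity is the reaction energy. In rising order of the reaction energy in electronic energy between the separate, relaxed molecules of the two sides at ωB97M-V/def2-TZVP//B3LYP-D3(BJ)/def2-SVP in the gas phase: the (methoxycarbonyl)methyl member, -47.8 kcal/mol, and the oxazol-2-yl member, -47.1 kcal/mol, about the same; the 3-methoxyphenyl member, -45.5 kcal/mol, and the 4-pyridyl member, -45.2 kcal/mol, and the 4-(methoxycarbonyl)phenyl member, -45.0 kcal/mol, about the same; the pentafluorophenyl member, -43.6 kcal/mol. Does the reaction energy go along with the barrier here? Among the six members, in every pair that differs in both, the lower barrier in electronic energy above the separated molecules at ωB97M-V/def2-TZVP//B3LYP-D3(BJ)/def2-SVP in the gas phase goes with the lower reaction energy between the separate, relaxed molecules of the two sides.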